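How far along its path does the saddle point lie when `C[C:5]#[N+:3][N-:1]/[C:2](C)=[N:4]/c1ccc(F)cc1` closes to `C[c:5]1[n:3][n:1][c:2](C)[n:4]1-c1ccc(F)cc1`?

Start with the bonds. One new bond has to be made, C5-N4, and it joins the two ends of a five-atom chain. As drawn, from left to right, this step is a ring closure of an N-imidoyl nitrile imine to a 4H-1,2,4-triazole.

Now read that chain from one end to the other in the reactant. Count its atoms: two carbons, C5 and C2, and three nitrogens, N3, N1 and N4. C5 carries a methyl group and is triple-bonded to N3. N3 bears a formal positive charge, and its neighbour N1 bears a formal negative charge. N1 is singly bonded to C2. C2 carries the second methyl group and is double-bonded to N4. N4 carries a phenyl ring with a fluorine para to the point of attachment. C5 is thus the end of the chain with the triple bond, and N4 is the end with the double bond. Those are the groups at the reacting atoms: a methyl group on each carbon of the chain, and the aryl ring on the nitrogen that takes up the new bond.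

Now turn to the other side of the arrow. Nothing in the chain has to be cut outright, and the other bonds change only in their order. The product is a five-membered ring of three nitrogen atoms and two carbon atoms. Walking round it, you meet C5, N3, N1, C2 and N4, and N4 closes back onto C5. Write that ring with localised double bonds and compare it with the chain. C2-N4 drops to a single bond. N1-C2 rises to a double bond. C5-N3 drops from a triple to a double bond. The two formal charges are gone: N3 and N1 are both neutral in the product, and they stay joined to each other. N4 is now bonded to three carbon atoms: C2, C5 and one carbon of the aryl ring. Each ring carbon keeps its methyl group, which places one methyl group on either side of the nitrogen that bears the aryl ring.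

A bond's progress is the share made of its change in Wiberg bond order from end to end of the path; the energies, electronic, in the gas phase, at B3LYP-D3(BJ)/def2-SVP, count from the minimum at the reactant end of the path. 5.2 kcal/mol is the barrier, -51.6 kcal/mol the reaction energy. The saddle point in numbers: C5-N4 2.47 Å (bond order 0.17). There the forming bond has come 11% of its way; in its class, 39 steps computed alike, the median is 11% and eight of ten lie between 10% and 12%: this step lies at that median. Up to a reaction energy of -50.8 kcal/mol, their median, these steps make up the more downhill half, with saddle points at a median of 11%; the other half at 11%: within a point of each other: in this class the two halves do not part; this step is of the more downhill half. Three classes computed alike, in the order of their median reaction energies, each with that median and with the median of how far the bonds have come at its saddle points: this step's class, 39 steps: -50.8 kcal/mol, 11%; a [3,3]-sigmatropic rearrangement of an allylic imidate to an amide (the Overman type), 221 steps: -20.4 kcal/mol, 44%; a [2,3]-sigmatropic rearrangement of a propargylic sulfenate to an allenyl sulfoxide, 78 steps: +4.1 kcal/mol, 50%. Within one point of the median of this step's class: there lie eight of ten or more of its steps, and so much a next step of the class has to allow for. This step's reaction energy is better taken from ωB97M-V/def2-TZVP, which on the same geometries gives -58.9 kcal/mol. At ωB97M-V/def2-TZVP the median reaction energy for this step's class would be about -59 kcal/mol in place of -50.8 kcal/mol. At ωB97M-V/def2-TZVP the median reaction energy for the [2,3]-sigmatropic rearrangement of a propargylic sulfenate to an allenyl sulfoxide would be about -4 kcal/mol in place of +4.1 kcal/mol, so over half of the steps counted for it are downhill, not uphill.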